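The one bond that has to break in `CO[C:1]1=[CH:6][C@H:5](Cc2ccccc2)[C:7]1=O>>CO[C:1](/[CH:6]=[CH:5]\Cc1ccccc1)=[C:7]=O` is C7-C5, and the drawing shows no bond forming between atoms that stand apart in the reactant. The step drawn here, read from left to right, is an electrocyclic ring opening of a cyclobutenone to a vinylketene.

The reactant holds a four-membered ring with a methoxy group and a benzyl group on it. C1 bears the methoxy group, C5 bears the benzyl group and a hydrogen, and C7 bears the carbonyl oxygen. The remaining changes can be read from the drawn product: C1-C6 drops to a single bond, C6-C5 rises to a double bond, and C7-C1 rises to a double bond. This leaves several questions open. How far has C7-C5 stretched at the saddle point, and how much of its bond order is gone there? What have the neighbouring bonds reached? Does charge shift between the two carbons that part? How high is the climb, and where does the step end?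

The charges are IAO charges and the bond orders are of Wiberg's kind, in the IAO basis, at B3LYP-D3(BJ)/def2-SVP. The computed path begins with C7-C5 at 1.56 Å at the reactant end of the path and reaches C7-C5 at 2.22 Å at the transition state. The optimised saddle point carries a bond order of 0.36 for C7-C5, and C7-C5 stands at 64% of its change in bond order. Along the carbon chain the same structure shows a bond order of 1.30 for C7-C1, a bond order of 1.40 for C6-C5 and a bond order of 1.33 for C1-C6. As for its place on the path, this is a late transition state, and the path has a single stage.

Which of the two parting carbons gains electrons? These atoms begin with a charge of 0.34 e on C7 at the reactant end of the path and a charge of -0.14 e on C5. Next stand a charge of 0.32 e on C7 at the transition state and a charge of -0.18 e on C5.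

The energies remain. For these, the level here is ωB97M-V/def2-TZVP//B3LYP-D3(BJ)/def2-SVP in the gas phase and the kind of energy electronic energy with zero-point energy, save where another is named; a barrier is measured from the minimum at the reactant end of the path. The climb to the saddle point comes out as a barrier above the minimum at the reactant end of the path, in electronic energy with zero-point energy at ωB97M-V/def2-TZVP//B3LYP-D3(BJ)/def2-SVP in the gas phase that comes to 35.5 kcal/mol. The step closes with a reaction energy of 14.1 kcal/mol between the minima at the two ends of the path, in electronic energy with zero-point energy at ωB97M-V/def2-TZVP//B3LYP-D3(BJ)/def2-SVP in the gas phase.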